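Note to self: one saddle point, several correct barrier numbers. The step as drawn: `C[C:6]#[N+:5][N-:1][C:9](c1cccc(C(F)(F)F)c1)=[O:3]>>C[c:6]1[n:5][n:1][c:9](-c2cccc(C(F)(F)F)c2)[o:3]1`.

On the left, C6 carries a methyl group and is triple-bonded to N5, which has the formal positive charge. N5 is bonded to N1, which has the formal negative charge. N1 is bonded to the carbonyl carbon C9, and C9 bears O3 and a phenyl ring with a trifluoromethyl group meta to C9. All of this is one molecule. The one bond that must form is C6-O3. These two atoms stand at the ends of the chain C6, N5, N1, C9, O3, so a ring closes. C6-N5 drops to a double bond, C9-O3 drops to a single bond and N1-C9 rises to a double bond. The product carries no formal charges and holds a ring of five atoms, with the methyl group and the aryl group on its two carbons.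

As drawn, from left to right, this step is a ring closure of an N-acyl nitrile imine to a 1,3,4-oxadiazole.

What I want pinned down for later: how high is the climb to this saddle point, and from which zero is it counted? How far does the number move on the same geometries when the energy method changes? And what does a change of medium do to it?

Conventions for everything below: the level is ωB97M-V/def2-TZVP//B3LYP-D3(BJ)/def2-SVP in the gas phase and the energies are given in electronic energy, unless something else is named; a barrier is counted from the reactant at its lowest located minimum.

For this step, the calculation finds a 5.2 kcal/mol barrier in electronic energy above the reactant at its lowest located minimum at ωB97M-V/def2-TZVP//B3LYP-D3(BJ)/def2-SVP in the gas phase.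

The lowest minimum of the reactant is one zero. The minimum at the reactant end of the path is a starting point of its own. Counted from there, the step has a 5.1 kcal/mol barrier in electronic energy above the minimum at the reactant end of the path at ωB97M-V/def2-TZVP//B3LYP-D3(BJ)/def2-SVP in the gas phase.

Turning to the level of theory, keeping the structures of the saddle point and of the minima on both sides as B3LYP-D3(BJ)/def2-SVP gave them, the barrier in electronic energy above the reactant at its lowest located minimum in the gas phase is 7.3 kcal/mol at B3LYP-D3(BJ)/def2-SVP, 8.4 kcal/mol at M06-2X/def2-TZVP, 6.6 kcal/mol at PBE0-D3(BJ)/def2-TZVP, 6.9 kcal/mol at ωB97X-D/def2-TZVP and 5.2 kcal/mol at ωB97M-V/def2-TZVP.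

Each method also gets its own shift against the level that made the geometries. Taking them one at a time, in electronic energy in the gas phase, the change from B3LYP-D3(BJ)/def2-SVP to M06-2X/def2-TZVP//B3LYP-D3(BJ)/def2-SVP raises the barrier, counted from the reactant at its lowest located minimum, by 1.1 kcal/mol. Next, in electronic energy in the gas phase, the change from B3LYP-D3(BJ)/def2-SVP to PBE0-D3(BJ)/def2-TZVP//B3LYP-D3(BJ)/def2-SVP moves the barrier, counted from the reactant at its lowest located minimum, by 0.7 kcal/mol, which counts as about the same. And in electronic energy in the gas phase, the change from B3LYP-D3(BJ)/def2-SVP to ωB97X-D/def2-TZVP//B3LYP-D3(BJ)/def2-SVP moves the barrier, counted from the reactant at its lowest located minimum, by 0.4 kcal/mol, which counts as about the same.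

Last comes the medium: two continuum models for each of two solvents. Starting with the one solvent, going from the gas phase to a conductor-like polarizable continuum model of acetonitrile at B3LYP-D3(BJ)/def2-SVP, in electronic energy, raises the barrier, counted from the reactant at its lowest located minimum, by 1.5 kcal/mol. Then, with its second model, going from the gas phase to the SMD (solvation model based on density) continuum model of acetonitrile at B3LYP-D3(BJ)/def2-SVP, in electronic energy, raises the barrier, counted from the reactant at its lowest located minimum, by 1.6 kcal/mol.

The other solvent gets the same two treatments. Here, going from the gas phase to a conductor-like polarizable continuum model of toluene at B3LYP-D3(BJ)/def2-SVP, in electronic energy, moves the barrier, counted from the reactant at its lowest located minimum, by 0.8 kcal/mol, which counts as about the same. Finally, going from the gas phase to the SMD (solvation model based on density) continuum model of toluene at B3LYP-D3(BJ)/def2-SVP, in electronic energy, raises the barrier, counted from the reactant at its lowest located minimum, by 1.3 kcal/mol.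

That leaves where the step leads.

The step has a reaction energy of -39.3 kcal/mol in electronic energy between the minima at the two ends of the path at ωB97M-V/def2-TZVP//B3LYP-D3(BJ)/def2-SVP in the gas phase.

The step shows a reaction energy of -31.2 kcal/mol in electronic energy between the minima at the two ends of the path at B3LYP-D3(BJ)/def2-SVP in the gas phase.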